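Which groups sit at the reacting atoms of `CN(C)C(=O)[C:7]1([N+:5](=[O:2])[O-:1])CC[CH2:9]1`? C7 is a carbon of a cyclobutane ring. Beyond its two ring bonds it bears a dimethylamide group, joined through the carbonyl carbon, and a nitro group, joined through N5. That nitrogen carries a formal positive charge; O2 is doubly bonded to it, and O1 is singly bonded and formally negative. C9, the ring neighbour of C7, is a methylene carbon, and H9 is one of its two hydrogens.

What reaction is drawn from these atoms?

`CN(C)C(=O)[C:7]1([N+:5](=[O:2])[O-:1])CC[CH2:9]1>>CN(C)C(=O)[C:7]1=[CH:9]CC1.[N:5](=[O:2])[OH:1]`

As drawn, from left to right, this step is a five-centre loss of nitrous acid from a nitroalkane.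

Which bonds are lost, and which one is new? Two bonds break: C7-N5 and H9-C9. H9-O1 forms.

What is new in the two products? C9-C7 rises to a double bond, and the carbon ring is now a cyclobutene. C7 bears the dimethylamide group and C9 bears one hydrogen. The nitro group has left the ring as a separate molecule of three heavy atoms, with the former H9 on O1.

One level throughout, B3LYP-D3(BJ)/def2-SVP, gas phase, geometries and harmonic frequencies included; in this class one molecule passes through the saddle point; each barrier is taken from the reactant at its lowest located minimum. To the electronic barrier is added the change in zero-point energy, the energy that a molecule's vibrations keep even at absolute zero. With zero-point energy the barrier of this step reads 42.1 kcal/mol, in electronic energy 47.4 kcal/mol: they differ by the correction, -5.3 kcal/mol. Counted over 94 of the class's steps, the correction has a median of -5.3 kcal/mol; the middle four fifths reach from -5.5 kcal/mol to -4.9 kcal/mol; the step told here lies inside that range. Expect a further step's barrier with zero-point energy to be its electronic barrier less 5.3 kcal/mol, with a margin of 0.4 kcal/mol, as in at least four of five counted steps of the class. 47.4 kcal/mol less 5.3 kcal/mol leaves 42.1 kcal/mol; computed: 42.1 kcal/mol; the gap, 0.0 kcal/mol, lies inside the margin.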